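Which bonds have to be made and broken in `CC(C)O[C:6]1=[C:7](Cl)[CH2:5][N:4]=[N:3][CH2:2]1>>CC(C)O[C:6]([C:7](Cl)=[CH2:5])=[CH2:2].[N:4]#[N:3]`, and what molecule stands on each side?

As drawn, from left to right, this step is a retro-Diels-Alder loss of dinitrogen from a 3,6-dihydropyridazine to a diene.

C5-N4 and C2-N3 are the two bonds that break, and each joins a ring carbon to a ring nitrogen. No bond forms between atoms that are unbonded in the reactant. Among the bonds already present, C5-C7 rises to a double bond and C6-C2 rises to a double bond, while C7-C6 drops to a single bond. N3-N4 is drawn double in the reactant and triple in the product.

The reactant is a neutral molecule with one six-membered ring. That ring runs from the methylene carbon C2 through N3 and N4 to the methylene carbon C5, then on through C7 and C6 back to C2. C7 bears a chlorine atom, and C6 bears an isopropoxy group through its oxygen. One product is dinitrogen, the diatomic molecule of N3 and N4. The other is an open-chain diene whose carbon chain reads C2, C6, C7, C5, with C2 and C5 as its two methylene ends.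

Both levels are run on one set of geometries, from B3LYP-D3(BJ)/def2-SVP; all energies are electronic energies in the gas phase; each reaction energy is taken between the separate, relaxed molecules of the two sides.

The reaction energy of this step is -38.4 kcal/mol at B3LYP/def2-SVP, -34.0 kcal/mol at B3LYP-D3(BJ)/def2-SVP; that is a shift of +4.4 kcal/mol.

Among the 345 steps counted for this class, the shift has its median at +3.9 kcal/mol; +3.3 kcal/mol to +5.6 kcal/mol holds eight of ten; among those counted, this step lies inside that span.

Given a further step of the class, the class's rule gives its reaction energy at B3LYP-D3(BJ)/def2-SVP as the one at B3LYP/def2-SVP plus 3.9 kcal/mol, give or take 1.7 kcal/mol, that span's farthest reach from its median; such a margin covers the move from one level to the other and says nothing of the error left at the second.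

This step by the rule: -38.4 kcal/mol plus 3.9 kcal/mol comes to -34.5 kcal/mol, against -34.0 kcal/mol at B3LYP-D3(BJ)/def2-SVP; the difference, 0.5 kcal/mol, is inside the margin. For steps of this kind the more reliable ωB97M-V/def2-TZVP puts the reaction energy about 5 kcal/mol lower than B3LYP-D3(BJ)/def2-SVP does, which would make it about -39 kcal/mol for this step.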